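The groups at the reacting atoms can be taken from the drawing: `COC(=O)[N-:3][N+:8](C)=[CH2:9]` bears a methoxycarbonyl group on N3 and a methyl group on N8, and `CO[CH:5]=[CH2:4]` bears a methoxy group on C5. The product side is `COC(=O)[N:3]1[N:8](C)[CH2:9][C@@H:5](OC)[CH2:4]1`. As drawn, from left to right, this step is a 1,3-dipolar cycloaddition of an azomethine imine to an alkene. In the azomethine imine, N3 carries the formal negative charge and N8 the formal positive charge, and N8 is doubly bonded to C9, a methylene end with two hydrogens. The alkene, methyl vinyl ether, has its double bond between C5, which holds one hydrogen beside the methoxy group, and C4, its methylene end. On the product side, one neutral five-membered ring stands in place of the two molecules. C9-C5 forms between the methylene carbon of the azomethine imine and the methoxy-bearing carbon of the alkene. N3-C4 forms between the nitrogen that holds the methoxycarbonyl group and the methylene end of the alkene. C9-N8 drops to a single bond, and C5-C4 drops to a single bond. Neither formal charge remains in the drawing. C5 is a stereocentre in the product, drawn with one configuration. The comparison is of electronic energies in the gas phase; the geometries come from B3LYP-D3(BJ)/def2-SVP and stay the same at both levels; by reaction energy is meant the difference between the separate, relaxed molecules of the two sides. This step's reaction energy reads -46.3 kcal/mol at B3LYP-D3(BJ)/def2-SVP and -48.6 kcal/mol at ωB97M-V/def2-TZVP: a shift of -2.3 kcal/mol. Among the 238 steps counted for this class, the same change of level shifts the reaction energy by -1.9 kcal/mol in the median, by -2.9 kcal/mol to -0.7 kcal/mol in eight of ten; among those counted, this step lies inside that span. With a further step of this class in hand, the class's rule gives its reaction energy at ωB97M-V/def2-TZVP as the one at B3LYP-D3(BJ)/def2-SVP less 1.9 kcal/mol, with a margin of 1.2 kcal/mol, as far as that span reaches from the median; what the margin covers is the shift's spread among the counted steps, not the error of either level. Worked on this step, -46.3 kcal/mol less 1.9 kcal/mol makes -48.2 kcal/mol, against -48.6 kcal/mol at ωB97M-V/def2-TZVP, a gap of 0.4 kcal/mol, inside the margin.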